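Two molecules meet here, `CC/[CH:7]=[N+:9](/C)[O-:8]` and `CC[C:4]#[CH:1]`, and both paths start from exactly this pair. On one side, C7 carries an ethyl group and a hydrogen and is double-bonded to N9, and N9 carries a methyl group and O8, with a positive formal charge on N9 and a negative one on O8. On the other side, a triple bond joins C1, which carries a hydrogen, to C4, which carries an ethyl group.

The chain of C7, N9 and O8 has two ends, and the triple bond has two carbons to offer them. C7 must bond to one of these carbons and O8 to the other, and this pairing can go two ways. That is the whole fork.

One pairing is the substituted carbon at oxygen path: `CC/[CH:7]=[N+:9](/C)[O-:8].CC[C:4]#[CH:1]>>CC[C@H:7]1[N:9](C)[O:8][C:4](CC)=[CH:1]1`. Here C7-C1 forms and O8-C4 forms, and the ethyl-bearing carbon C4 stands next to oxygen in `CCC1=C[C@@H](CC)N(C)O1`. The other pairing is the substituted carbon at carbon path: `CC/[CH:7]=[N+:9](/C)[O-:8].CC[C:4]#[CH:1]>>CC[C@H:7]1[N:9](C)[O:8][CH:1]=[C:4]1CC`. Here C7-C4 forms and O8-C1 forms, and C4 stands next to C7 in `CC[C:4]1=[CH:1][O:8][N:9](C)[C@@H:7]1CC`. Each product is a ring of five atoms, made of C7, N9, O8, C1 and C4. On both paths, C7-N9 drops to a single bond and the triple bond between C1 and C4 becomes a double bond.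

Three things are open. How far have the new bonds come at each transition state? How high does each barrier stand? And what do the two products show in energy?

Take the bonds. At each transition state the reacting atoms form a ring of five atoms. The bond orders are of Wiberg's kind, in the IAO basis, at B3LYP-D3(BJ)/def2-SVP. On the pairing that puts C4 next to oxygen, C7-C1 has covered 34% of the way to its product bond order at the transition state of the substituted carbon at oxygen path, and O8-C4 has covered 27% of the way to its product bond order. On the pairing that puts C1 next to oxygen, C7-C4 has covered 34% of the way to its product bond order at the transition state of the substituted carbon at carbon path, and O8-C1 has covered 29% of the way to its product bond order. The transition state is early in both paths. Set side by side, the two paths are about the same in the mean share of their change in bond order that the two forming bonds have made and the synchronicity, all at the transition state.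

The next question is how high each barrier stands. Unless something else is named, barriers are counted from the separated molecules and given in electronic energy, in the gas phase, at ωB97M-V/def2-TZVP//B3LYP-D3(BJ)/def2-SVP. For these two transition states, from the substituted carbon at carbon path to the substituted carbon at oxygen path the barrier in electronic energy above the separated molecules at ωB97M-V/def2-TZVP//B3LYP-D3(BJ)/def2-SVP in the gas phase goes down by 2.5 kcal/mol, from 16.3 kcal/mol to 13.8 kcal/mol. On these barriers, the substituted carbon at oxygen path is favoured over the substituted carbon at carbon path, of the paths computed.

What about the products, with C4 beside oxygen in one ring and beside C7 in the other? The reaction energy in electronic energy between the separate, relaxed molecules of the two sides at ωB97M-V/def2-TZVP//B3LYP-D3(BJ)/def2-SVP in the gas phase on the substituted carbon at oxygen path, -51.0 kcal/mol, is lower than that on the substituted carbon at carbon path, -47.4 kcal/mol.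

And what does the level of the geometries give for the same two transition states? The barrier in electronic energy above the separated molecules at B3LYP-D3(BJ)/def2-SVP in the gas phase on the substituted carbon at oxygen path, 9.1 kcal/mol, is lower than that on the substituted carbon at carbon path, 11.4 kcal/mol.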